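How high is the barrier of the step `COC(=O)[N-:3][N+:4](C)=[CH2:2].c1ccc([C:5]#[CH:8])nc1>>COC(=O)[N:3]1[N:4](C)[CH2:2][C:5](c2ccccn2)=[CH:8]1`, and what value does it take at each level of theory applied to one set of optimised structures?

Two bonds form, C2-C5 and N3-C8. No bond is drawn as breaking entirely: C2-N4 drops to a single bond, and the triple bond C5-C8 becomes a double bond. In the first reactant, C2 is the methylene carbon on N4, which carries the formal positive charge and a methyl group, while N3 carries the formal negative charge and the ester group. In the alkyne, C5 bears the pyridine ring and C8 bears a hydrogen. The product is then `COC(=O)[N:3]1[CH:8]=[C:5](c2ccccn2)[CH2:2][N:4]1C`, a five-membered ring that holds N3 and N4, with the double bond between C5 and C8. The step drawn here, read from left to right, is a 1,3-dipolar cycloaddition of an azomethine imine to an alkyne.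

The saddle point and the minima on both sides were optimised at B3LYP-D3(BJ)/def2-SVP, and every other level is a single point on those geometries. Three questions are open. How high does the saddle point stand at the geometry's own level? What happens to that figure when the count starts from the complex of the two partners? What do the single points give?

Barriers are counted from the separated molecules; unless something else is named they are given in electronic energy, in the gas phase, at B3LYP-D3(BJ)/def2-SVP. The calculation finds a 1.6 kcal/mol barrier at B3LYP-D3(BJ)/def2-SVP in the gas phase, in electronic energy, above the separated molecules. The count can also start from the complex, and that starting point carries an 11.4 kcal/mol barrier at B3LYP-D3(BJ)/def2-SVP in the gas phase, in electronic energy, above the complex of the two partners. Counted from the complex of the two partners the barrier in electronic energy at B3LYP-D3(BJ)/def2-SVP in the gas phase is 9.8 kcal/mol higher than counted from the separated molecules. One caution: in a basis of this size each partner borrows the other's basis functions once the two are close, which lowers the complex and the transition state by a few kcal/mol against the separated molecules (basis-set superposition). The whole step, from reactants to the ring, comes to a -69.9 kcal/mol reaction energy at B3LYP-D3(BJ)/def2-SVP in the gas phase, in electronic energy, between the separate, relaxed molecules of the two sides.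

Now the single points, beginning with the level that keeps the basis set of the geometry and changes the functional. Here the saddle point carries a 4.2 kcal/mol barrier at ωB97X-D/def2-SVP//B3LYP-D3(BJ)/def2-SVP in the gas phase, in electronic energy, above the separated molecules. In electronic energy in the gas phase, the change from B3LYP-D3(BJ)/def2-SVP to ωB97X-D/def2-SVP//B3LYP-D3(BJ)/def2-SVP raises the barrier, counted from the separated molecules, by 2.6 kcal/mol. For the whole step this single point has a -75.8 kcal/mol reaction energy at ωB97X-D/def2-SVP//B3LYP-D3(BJ)/def2-SVP in the gas phase, in electronic energy, between the separate, relaxed molecules of the two sides.

The remaining level changes functional and basis set at once. Its single point on the saddle point gives a 7.1 kcal/mol barrier at M06-2X/def2-TZVP//B3LYP-D3(BJ)/def2-SVP in the gas phase, in electronic energy, above the separated molecules. In electronic energy in the gas phase, the change from B3LYP-D3(BJ)/def2-SVP to M06-2X/def2-TZVP//B3LYP-D3(BJ)/def2-SVP raises the barrier, counted from the separated molecules, by 5.5 kcal/mol. The whole step then stands at a -64.4 kcal/mol reaction energy at M06-2X/def2-TZVP//B3LYP-D3(BJ)/def2-SVP in the gas phase, in electronic energy, between the separate, relaxed molecules of the two sides.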